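What can be read off the drawing alone? The reaction of the cyanomethyl member is `[CH:9]#[N+:6][NH-:3].C[C:1](C)=[CH:8]CC#N>>C[C:1]1(C)[CH:9]=[N:6][NH:3][C@H:8]1CC#N`. The three-atom partner `[CH:9]#[N+:6][NH-:3]` is common to both members, and the alkene is `C[C:1](C)=[CH:8]CC#N` in one and `C[C:1](C)=[CH:8]C1CC1` in the other. C1 carries two methyl groups in both. C8 carries one hydrogen and the group that varies, either cyanomethyl or cyclopropyl. C9-C1 and N3-C8 are the two bonds that form, so the varied group sits directly on an atom that gains a bond.

What might a change at C8 do to the barrier? The forecaster reasoned that a cyanomethyl group would pull the alkene orbitals down and make the forming bond at C8 easier. It expected the cyclopropyl group to push those orbitals up. It reasoned that the ring would also conjugate with the double bond and that C8 would lose this conjugation on turning tetrahedral. It thought that the branched cyclopropyl carbon would add a small penalty close to the incoming nitrogen. It pictured a weak contact between the hydrogen on N3 and the cyano nitrogen that would help only the cyanomethyl member. It concluded that these effects would all point one way, and that the cyanomethyl barrier would lie below the other.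

The setting, unless another is named: electronic energy, ωB97M-V/def2-TZVP//B3LYP-D3(BJ)/def2-SVP, the gas phase, with a barrier measured from the separated molecules. The blind forecast that the cyanomethyl member would have the lower barrier holds: the barrier in electronic energy above the separated molecules at ωB97M-V/def2-TZVP//B3LYP-D3(BJ)/def2-SVP in the gas phase for the cyanomethyl member, 9.4 kcal/mol, is lower than that for the cyclopropyl member, 11.6 kcal/mol. As to the size of the gap, the blind forecast of 1.5 kcal/mol for the gap by which the cyanomethyl member would lie below the other, both barriers taken in electronic energy above the separated molecules at ωB97M-V/def2-TZVP//B3LYP-D3(BJ)/def2-SVP in the gas phase, came out 0.7 kcal/mol too small, which counts as a hit. Member against member, the barrier in electronic energy above the separated molecules at ωB97M-V/def2-TZVP//B3LYP-D3(BJ)/def2-SVP in the gas phase of the cyclopropyl member lies 2.2 kcal/mol above that of the cyanomethyl member.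

What has to be known next is what the two transition states look like. The bond orders are of Wiberg's kind, in the IAO basis, at B3LYP-D3(BJ)/def2-SVP. N3-C8 is the forming bond at the varied carbon: how far has it come in each member? The two members are about the same in the N3-C8 distance, the share of its change in bond order that C9-C1 has made and the share of its change in bond order that N3-C8 has made, all at the transition state. The optimised structures have C9-C1 at 2.22 Å and N3-C8 at 2.45 Å at the transition state of the cyanomethyl member, and C9-C1 at 2.27 Å and N3-C8 at 2.47 Å at the transition state of the cyclopropyl member.

And the other forming bond, at the carbon with the two methyl groups? C9-C1 at the transition state of the cyclopropyl member, 2.27 Å, is longer than that bond at the transition state of the cyanomethyl member, 2.22 Å. Where on the path does each saddle point stand? The transition state is early in both members.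

Where does each step end? The reaction energy in electronic energy between the separate, relaxed molecules of the two sides at ωB97M-V/def2-TZVP//B3LYP-D3(BJ)/def2-SVP in the gas phase for the cyanomethyl member, -68.4 kcal/mol, and that for the cyclopropyl member, -67.6 kcal/mol, are about the same.

How do the two barriers look at the level of the geometries themselves? The barrier in electronic energy above the separated molecules at B3LYP-D3(BJ)/def2-SVP in the gas phase for the cyanomethyl member, 5.4 kcal/mol, is lower than that for the cyclopropyl member, 8.0 kcal/mol.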